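`CSc1ccc([N:7]=[N+:1]=[N-:4])cc1.N#C[C:2](C#N)=[CH2:6]>>CSc1ccc([N:7]2[N:1]=[N:4][C:2](C#N)(C#N)[CH2:6]2)cc1`

`Clc1cccc([N:7]=[N+:1]=[N-:4])c1.N#C[C:2](C#N)=[CH2:6]>>N#C[C:2]1(C#N)[N:4]=[N:1][N:7](c2cccc(Cl)c2)[CH2:6]1`

As drawn, from left to right, either reaction is a 1,3-dipolar cycloaddition of an azide to an alkene.

Same in the 4-(methylthio)phenyl member and the 3-chlorophenyl member: the alkene, the azide chain, and the way the two join up. The alkene has two cyano groups on C2, and its other carbon, C6, is a methylene end. The azide is a chain of three nitrogens: N7 is bonded to a benzene ring, N1 in the middle carries the formal plus charge, and N4 at the end carries the formal minus charge. Two bonds form: N7-C6, from the aryl-bearing nitrogen to the methylene end, and N4-C2, from the terminal nitrogen to the carbon with the cyano groups. C6-C2 and N7-N1 each drop to a single bond. As drawn, no bond breaks.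

The one change is the group on N7. In the 4-(methylthio)phenyl member, the benzene ring has a methylthio group para to the ring carbon bonded to N7. In the 3-chlorophenyl member, it has a chlorine meta to that carbon. The ring sits directly on N7, a reacting atom that takes on a new bond; the methylthio group and the chlorine are further off, out on the ring.

Each product is a five-membered ring made of N7, N1, N4, C2 and C6, drawn with a double bond between N1 and N4. C2 keeps both cyano groups, C6 is now a ring methylene, and N7 still carries its aryl group.

No structure is optimised anew for either level: the geometries are those of B3LYP-D3(BJ)/def2-SVP; either member's barrier starts from the separated molecules; the numbers compared are electronic energies in the gas phase; which barrier is the lower is said only for gaps over 1.0 kcal/mol.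

At B3LYP/def2-SVP, the 4-(methylthio)phenyl member has a barrier of 16.4 kcal/mol and the 3-chlorophenyl member one of 17.7 kcal/mol: the two lie 1.3 kcal/mol apart, and the 4-(methylthio)phenyl member has the lower barrier.

The barriers at B3LYP-D3(BJ)/def2-SVP are 9.8 kcal/mol for the 4-(methylthio)phenyl member and 11.2 kcal/mol for the 3-chlorophenyl member, a gap of 1.4 kcal/mol with the 4-(methylthio)phenyl member as the lower.

Going from B3LYP/def2-SVP to B3LYP-D3(BJ)/def2-SVP, the barrier of the 4-(methylthio)phenyl member moves by -6.6 kcal/mol, that of the 3-chlorophenyl member by -6.5 kcal/mol; the gap between the two, counted as the 3-chlorophenyl member's barrier less the 4-(methylthio)phenyl member's, changes from +1.3 kcal/mol to +1.4 kcal/mol, by 0.1 kcal/mol.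

Among 490 counted pairs that 505 reactions of the class form, a gap moves by 0.6 kcal/mol in the median where a barrier moves by 7.5 kcal/mol (sizes alone), and by 1.3 kcal/mol or less in eight pairs of ten; among the 267 pairs with a called gap at B3LYP/def2-SVP the order is the same at B3LYP-D3(BJ)/def2-SVP for 218, the other way round for 1 and too close to call for 48; this pair is one of those counted.

When a further pair of the class is taken up, the gap at B3LYP/def2-SVP carries over to B3LYP-D3(BJ)/def2-SVP as it is, within 1.3 kcal/mol in eight cases of ten; a barrier by itself moves by 7.5 kcal/mol in the median, at least twice as far as a gap (0.6 kcal/mol); how true either level is lies outside these numbers.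

For this pair the gap's move is 0.1 kcal/mol: within the 1.3 kcal/mol of eight in ten; the 4-(methylthio)phenyl member has the lower barrier at B3LYP/def2-SVP and at B3LYP-D3(BJ)/def2-SVP alike: the order holds.

How often such an estimate holds was counted on some computed cases of the class; for further cases it may hold less often.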